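Let us start with what stands on the board. We have `[H]/N=[C:1](/[CH3:4])[CH:5](C)C` and `[H]/[N:7]=[CH:6]\C`, each with a carbon-nitrogen double bond. In `[H]/N=[C:1](/[CH3:4])[CH:5](C)C`, C1 carries a methyl group, with C4 as its carbon, and an isopropyl group attached through C5; the nitrogen carries a hydrogen. In `[H]/[N:7]=[CH:6]\C`, C6 carries a methyl group and a hydrogen, and N7 carries a hydrogen. The step we want to think through is `[H]/N=[C:1](/[CH3:4])[CH:5](C)C.[H]/[N:7]=[CH:6]\C>>N=[C:1]=[CH2:4].C[CH:6]([NH2:7])[CH:5](C)C`.

Reading across the arrow, two bonds form, C5-C6 and N7-H4, and two break, C5-C1 and C4-H4. C4-C1 rises to a double bond, and C6-N7 drops to a single bond. The isopropyl group has moved from C1 to C6, and a hydrogen has moved from C4 to N7. That leaves C1 double-bonded to C4 and to its nitrogen, while C6 now holds the methyl group, the isopropyl group, a hydrogen and N7.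

The saddle point for all this was optimised at B3LYP-D3(BJ)/def2-SVP, as were the minima on both sides, and at that saddle point the reacting atoms form a ring of six atoms. Every other level we look at is a single point on those geometries. How high is the barrier, and how far does its number differ from level to level?

We need a common footing before any number: energies are given in electronic energy at B3LYP-D3(BJ)/def2-SVP in the gas phase, unless something else is named, and a barrier is counted from the separated molecules. We take the shifts ahead of the barriers, one functional after another. We begin with the one that keeps the basis set of the geometry. Set against B3LYP-D3(BJ)/def2-SVP, B3LYP/def2-SVP//B3LYP-D3(BJ)/def2-SVP raises the barrier, counted from the separated molecules, by 8.9 kcal/mol, both in electronic energy in the gas phase. Now a different functional and a different basis set. Set against B3LYP-D3(BJ)/def2-SVP, M06-2X/def2-TZVP//B3LYP-D3(BJ)/def2-SVP raises the barrier, counted from the separated molecules, by 10.0 kcal/mol, both in electronic energy in the gas phase. One more functional on that basis set remains. Set against B3LYP-D3(BJ)/def2-SVP, ωB97M-V/def2-TZVP//B3LYP-D3(BJ)/def2-SVP raises the barrier, counted from the separated molecules, by 12.6 kcal/mol, both in electronic energy in the gas phase.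

The shifts are on the board; now the barriers themselves. Starting from the geometry's own level, the calculation gives a barrier in electronic energy above the separated molecules at B3LYP-D3(BJ)/def2-SVP in the gas phase that comes to 84.9 kcal/mol. In the order of the shifts, next comes a barrier in electronic energy above the separated molecules at B3LYP/def2-SVP//B3LYP-D3(BJ)/def2-SVP in the gas phase that comes to 93.8 kcal/mol. Then we write down a barrier in electronic energy above the separated molecules at M06-2X/def2-TZVP//B3LYP-D3(BJ)/def2-SVP in the gas phase that comes to 94.9 kcal/mol. The last entry in our column is a barrier in electronic energy above the separated molecules at ωB97M-V/def2-TZVP//B3LYP-D3(BJ)/def2-SVP in the gas phase that comes to 97.5 kcal/mol.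

What about the two sides of the arrow, relaxed and apart from each other? For this step we write a reaction energy in electronic energy between the separate, relaxed molecules of the two sides at B3LYP-D3(BJ)/def2-SVP in the gas phase that comes to 13.9 kcal/mol. Beside it goes a reaction energy in electronic energy between the separate, relaxed molecules of the two sides at B3LYP/def2-SVP//B3LYP-D3(BJ)/def2-SVP in the gas phase that comes to 14.4 kcal/mol. Next on the board stands a reaction energy in electronic energy between the separate, relaxed molecules of the two sides at M06-2X/def2-TZVP//B3LYP-D3(BJ)/def2-SVP in the gas phase that comes to 12.1 kcal/mol. We close the column with a reaction energy in electronic energy between the separate, relaxed molecules of the two sides at ωB97M-V/def2-TZVP//B3LYP-D3(BJ)/def2-SVP in the gas phase that comes to 13.7 kcal/mol.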